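Notes to self on the ring closure `C=[C:2]=[N:7]/[N:1]=[N:9]/O>>C=[C:2]1[N:7]=[N:1][N:9]1O`. The forecaster thought of it at once as the chain end reaching back: N9 should attack C2 and close a ring through N7 and N1. The forecaster reasoned that an in-plane lone pair on N9 could reach over to an in-plane orbital on C2, and it reasoned that such a closure would escape the orbital-symmetry penalty of a true four-electron cyclisation. The barrier was therefore expected to lie under that of an all-carbon analogue.

Against that, the forecaster argued from the product. It pictured a small ring with an exocyclic methylene group on C2, a double bond inside the ring, and lone pairs on neighbouring nitrogens that should repel one another. The closed form was expected to lie above the open chain in energy. The forecaster inferred that the transition state would then be pushed toward the product side, and it expected the new bond to be advanced there. For N9-C2 at the saddle point it guessed a distance that would be under a contact distance but still beyond a normal single bond.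

What the drawings alone say, for my own bookkeeping: `C=[C:2]=[N:7]/[N:1]=[N:9]/O` is an open chain and `C=[C:2]1[N:7]=[N:1][N:9]1O` has a ring of four atoms, with the hydroxyl group on N9 in both. N9-C2 forms. That is the only bond made as drawn, and nothing breaks.

Now the computed geometry. The optimised saddle point has N9-C2 measuring 1.86 Å at the transition state, to be set beside N9-C2 measuring 1.44 Å at the product end of the path. On that distance, the blind forecast of 1.90 Å for N9-C2 at the transition state is 0.04 Å longer than the calculated value and counts as a hit.

Next question: how far along are the bonds at that point? A convention to fix here: the bond orders are of Wiberg's kind, in the IAO basis and the charges are IAO charges, at B3LYP-D3(BJ)/def2-SVP. The ring of four reacting atoms shows a bond order of 0.53 for N9-C2 at the transition state and a bond order of 1.41 for N7-C2. The two nitrogen-nitrogen links come with a bond order of 1.37 for N1-N7 and a bond order of 1.43 for N9-N1. In terms of progress, N9-C2 stands at 49% of its change in bond order. Also worth noting that the path has a single stage. The blind forecast that the transition state would be late does not hold: the saddle point is central.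

Charges, for later reference: the carbon goes from C2 with a charge of 0.23 e at the reactant end of the path to C2 with a charge of 0.19 e at the transition state. The attacking nitrogen goes from N9 with a charge of 0.05 e at the reactant end of the path to N9 with a charge of 0.02 e at the transition state.

Energies come at the end. Convention for all of them: the level is ωB97M-V/def2-TZVP//B3LYP-D3(BJ)/def2-SVP in the gas phase and the energies are given in electronic energy, unless something else is named; a barrier is counted from the minimum at the reactant end of the path. Closing the ring comes with a reaction energy of 11.4 kcal/mol in electronic energy between the minima at the two ends of the path at ωB97M-V/def2-TZVP//B3LYP-D3(BJ)/def2-SVP in the gas phase. For the climb I keep three values side by side. The geometry level itself yields a barrier in electronic energy above the minimum at the reactant end of the path at B3LYP-D3(BJ)/def2-SVP in the gas phase that comes to 31.8 kcal/mol. A second functional on the same geometries gives a barrier in electronic energy above the minimum at the reactant end of the path at M06-2X/def2-TZVP//B3LYP-D3(BJ)/def2-SVP in the gas phase that comes to 34.4 kcal/mol. The reference value for these notes is a barrier in electronic energy above the minimum at the reactant end of the path at ωB97M-V/def2-TZVP//B3LYP-D3(BJ)/def2-SVP in the gas phase that comes to 32.5 kcal/mol. Set against this number, the blind forecast of 28.0 kcal/mol for the barrier in electronic energy above the minimum at the reactant end of the path at ωB97M-V/def2-TZVP//B3LYP-D3(BJ)/def2-SVP in the gas phase lies 4.5 kcal/mol under the calculated value.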